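What can I read from this drawing of a step, and what can it tell me about a further step of the same sort?

Start with the groups that sit on and next to the reacting atoms, as the drawing has them: `COC(=O)OC[CH2:7][C:4](=O)[CH:1]=[N+:2]=[N-:3]>>COC(=O)OC[CH2:7][CH:1]=[C:4]=O.[N:2]#[N:3]`.

The step drawn here, read from left to right, is a Wolff rearrangement.

The reactant, `COC(=O)OC[CH2:7][C:4](=O)[CH:1]=[N+:2]=[N-:3]`, is a diazo ketone: a chain with a methyl carbonate group at one end and a diazo group at the other. C1 carries one hydrogen and the diazo group, in which N2 has a formal positive charge and N3 a formal negative charge. C4 is the carbonyl carbon beside C1. C7 is a methylene carbon bonded to C4, and the carbon beyond it bears an oxygen of the carbonate group.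

Two molecules stand on the product side: `COC(=O)OC[CH2:7][CH:1]=[C:4]=O` is a ketene, and `[N:2]#[N:3]` is dinitrogen, made of N2 and N3. Two bonds are gone: C7-C4 breaks and C1-N2 breaks. One bond is new: C7-C1 forms, which places the methylene carbon on the carbon that held the diazo group. C4-C1, a single bond in the reactant, rises to a double bond, and C4 is now double-bonded to C1 and to its oxygen. N2-N3, drawn as a double bond between the charged nitrogens, is a triple bond on the product side, where neither nitrogen has a formal charge.

The two reaction energies told here are taken between the separate, relaxed molecules of the two sides, as the product side's energy less the reactant side's; throughout this class one molecule becomes two; the level is B3LYP-D3(BJ)/def2-SVP in the gas phase, for geometries and harmonic frequencies too; each species counts as an ideal gas at 1 atm, 298.15 K. This step has an electronic reaction energy of -21.5 kcal/mol; in free energy it stands at -35.4 kcal/mol: a correction of -13.9 kcal/mol. By itself the entropy term is -11.9 kcal/mol: each of the two products has translation and rotation of its own, where the one reactant had a single share; the remaining -2.0 kcal/mol of the correction comes from zero-point energy and thermal enthalpy. Taking every class together, over 8,144 computed steps in which one molecule becomes two, none larger than 24 non-hydrogen atoms, the middle one of the corrections is -15.1 kcal/mol; four in five stay between -17.1 kcal/mol and -13.3 kcal/mol; where no class is known, take 15.1 kcal/mol off the electronic reaction energy and keep a margin of 2.0 kcal/mol. The margin is too narrow for some kinds of splitting, though, which take off about 18 kcal/mol. Counting this class alone, 110 steps give a median correction of -12.7 kcal/mol, four in five between -13.3 kcal/mol and -12.1 kcal/mol; this step's own correction lies under that range. The finer rule puts the reaction energy in free energy of a further step of the class at its electronic reaction energy less 12.7 kcal/mol, margin 0.6 kcal/mol, that range's farthest reach from its median; such a margin covers the correction alone and says nothing of how accurate either reaction energy is. On this step, by the count of molecules alone, -21.5 kcal/mol less 15.1 kcal/mol gives -36.6 kcal/mol, 1.2 kcal/mol from the computed -35.4 kcal/mol: inside the count's margin of 2.0 kcal/mol. By the class's median, -21.5 kcal/mol less 12.7 kcal/mol, the estimate for this step is -34.2 kcal/mol: a gap of 1.2 kcal/mol to the computed -35.4 kcal/mol, outside the class's margin of 0.6 kcal/mol; the two estimates are equally close. With the geometries unchanged, a better level, ωB97M-V/def2-TZVP, gives this step an electronic reaction energy of -33.8 kcal/mol.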